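Given `C[C:4](C)=[NH:6].[H]/N=[CH:5]/[CH3:1]>>[H]/N=[CH:5]\[NH:6][C:4](C)(C)[CH3:1]`, with C1-C4 and N6-C5 to be made and C1-C5 to be broken, what barrier does the step carry, and where does that barrier stand among steps of its kind? This step is classed by the bonds that change in it: a carbon-carbon bond forms, a carbon-nitrogen bond forms, a carbon-carbon bond breaks and a carbon-nitrogen double bond becomes a single bond; the other members are steps that start from two molecules, taken from a public data set and computed anew, that share this pattern. For the class it counts which bonds change and which of them share an atom, nothing else in the molecules; no member has more than 10 non-hydrogen atoms. One reactant, `C[C:4](C)=[NH:6]`, is the imine of acetone: C4 bears two methyl groups and a double bond to N6, and N6 bears one hydrogen. The other reactant, `[H]/N=[CH:5]/[CH3:1]`, is the imine of acetaldehyde: C5 bears one hydrogen, the methyl carbon C1 and a double bond to a nitrogen that carries one hydrogen and no label. C1 leaves C5 and ends on C4, while N6 binds to C5. C4-N6 drops to a single bond. At the saddle point the reacting atoms C1, C4, N6 and C5 form a ring of four atoms. In the product, `[H]/N=[CH:5]\[NH:6][C:4](C)(C)[CH3:1]`, C4 bears three methyl groups and N6, N6 bears C4, C5 and one hydrogen, and C5 bears N6 in place of C1. Gas phase, electronic energies, barriers from the separated molecules; the geometries come from B3LYP-D3(BJ)/def2-SVP. From M06-2X/def2-TZVP to ωB97M-V/def2-TZVP this step's barrier goes from 79.7 kcal/mol to 80.8 kcal/mol: by +1.1 kcal/mol. That move has a median of +0.6 kcal/mol in its class (44 steps computed alike) and runs from -0.8 kcal/mol to +1.2 kcal/mol in eight of ten: this step lies inside that span. The class moves by +0.6 kcal/mol in the median, by less than its allowance; on a single step the median may help or not; for a next step computed alike expect the barrier at ωB97M-V/def2-TZVP within 1.4 kcal/mol of its barrier at M06-2X/def2-TZVP plus the class's median: of the steps counted, eight of ten or more bear that out. Taken as it is, this step's barrier at M06-2X/def2-TZVP misses the one at ωB97M-V/def2-TZVP by 1.1 kcal/mol; once the median is added the distance is 0.5 kcal/mol (the sum: 80.3 kcal/mol): within the allowance. This step belongs to the 44 steps counted.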